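The bonds that have to be made and broken in `CC(=O)O[CH2:9][CH2:2][S@:8](C)=[O:6]>>CC(=O)O[CH:9]=[CH2:2].C[S:8][OH:6]` are these: H9-O6 forms, H9-C9 breaks, C2-S8 breaks, and C9-C2 rises to a double bond.

The step drawn here, read from left to right, is a sulfoxide syn elimination.

The left side is one molecule, an open chain with no ring in it. Read from the acetyl end, it runs through the ester group to an oxygen, from that oxygen to C9, from C9 to C2, and from C2 to S8. S8 is a sulfoxide sulfur: it bears a methyl group and O6, drawn with a double bond, and it is drawn with a defined configuration. C9 is a methylene carbon; besides C2 it carries the ester oxygen and two hydrogens, one of them H9. C2 is a methylene carbon as well, with S8 and two hydrogens that carry no label. So the hydrogen that travels sits on the carbon that bears the acetate, and the sulfur that departs sits on the neighbouring carbon.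

The right side is two molecules. One is vinyl acetate, in which C9 and C2 are the two carbons of the double bond: C9 keeps the ester oxygen and one hydrogen, and C2 keeps its two hydrogens as a methylene end. The other is methanesulfenic acid, in which S8 keeps its methyl group and O6, with a single bond drawn between sulfur and oxygen and the former H9 now on O6. The acetate group passes through as drawn: neither its carbonyl group nor its methyl group carries a label, and no bond of the ester stands among those that change. The methyl group on S8 likewise carries no label.

One bond forms and two break, and one molecule becomes two. The new bond to hydrogen ends on O6, and the two lost bonds end on the two carbons that remain joined in vinyl acetate. O6 stays attached to S8 on both sides. What the path has to tell is how far H9-O6, H9-C9 and C2-S8 have come at the saddle point, and where that stands beside other steps of this kind.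

How far a bond has come means the share that it has made of its change in Wiberg bond order between the path's two ends; energies are electronic, at B3LYP-D3(BJ)/def2-SVP, in the gas phase, counted from the minimum at the reactant end of the path. The barrier comes to 25.9 kcal/mol, the reaction energy to +1.2 kcal/mol. At the saddle point H9-O6 measures 1.27 Å (bond order 0.42), H9-C9 measures 1.35 Å (bond order 0.46) and C2-S8 measures 2.41 Å (bond order 0.42). The 34 steps of its class, computed alike, have a median of 50% for how far the three forming and breaking bonds have come at the saddle point, and eight of ten lie between 49% and 52%; here it is 50% on the mean: this step lies at that median. These steps split at their median reaction energy, +1.1 kcal/mol: the half with the lower reaction energies has its saddle points at a median of 50%, the other half at 51%: within a point of each other: in this class the two halves do not part; this step is of the half with the higher reaction energies. Three classes computed alike, in the order of their median reaction energies, each with that median and with the median of how far the bonds have come at its saddle points: 357 steps of the kind a 1,3-dipolar cycloaddition of a nitrile sulfide to an alkyne: -75.0 kcal/mol, 18%; 219 steps of the kind a Diels-Alder reaction of an azine with an alkene: -6.8 kcal/mol, 42%; this step's own class, 34 steps: +1.1 kcal/mol, 50%. Eight of ten or more of the steps of this step's class keep within 2 points of its median; allow for as much on a next step of the class. A basis as small as def2-SVP describes oxidised sulfur poorly. On the same geometries the more reliable ωB97M-V/def2-TZVP gives this step a barrier of 39.1 kcal/mol and a reaction energy of +12.4 kcal/mol. At ωB97M-V/def2-TZVP the median reaction energy for this step's class would be about +10 kcal/mol in place of +1.1 kcal/mol. At ωB97M-V/def2-TZVP the median reaction energy for the 1,3-dipolar cycloaddition of a nitrile sulfide to an alkyne would be about -83 kcal/mol in place of -75.0 kcal/mol. At ωB97M-V/def2-TZVP the median reaction energy for the Diels-Alder reaction of an azine with an alkene would be about -13 kcal/mol in place of -6.8 kcal/mol.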